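Consider `Fc1cccc(/[CH:8]=[CH:5]\[O:3][CH2:2][C:4]#[CH:9])c1>>Fc1cccc([C@H:8]([CH:9]=[C:4]=[CH2:2])[CH:5]=[O:3])c1`. On the left, C8 bears an aryl ring with a fluorine in the meta position and is double-bonded to C5; C5 is joined to O3, O3 to the methylene carbon C2, and C2 to C4, which is triple-bonded to the terminal carbon C9. On the right, C8 is a stereogenic carbon bearing the same aryl ring, the aldehyde carbon C5 and the allene carbon C9. Across the arrow, C8-C9 forms and O3-C2 breaks, while C5-O3 rises to a double bond, C8-C5 drops to a single bond, C4-C9 drops from a triple to a double bond and C2-C4 rises to a double bond. The reacting atoms form a ring of six atoms at the transition state. The step drawn here, read from left to right, is a propargyl Claisen-type [3,3]-sigmatropic rearrangement to an allene.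

The forecaster reasoned that the transition state would have to pay for bending the linear alkyne toward the forming ring. Building the cumulated double bonds should raise the barrier as well. The aryl group on C8 was expected to offer slight help. The forecaster judged that the strong carbonyl pi bond should make the exchange of bonds favourable, and it expected the allene and the lost aryl conjugation to claw back part of that gain.

How high is the saddle point? Unless something else is named, an energy here is an electronic energy at ωB97M-V/def2-TZVP on geometries from B3LYP-D3(BJ)/def2-SVP in the gas phase, and a barrier is counted from the reactant at its lowest located minimum. The calculation finds a barrier of 33.3 kcal/mol in electronic energy above the reactant at its lowest located minimum at ωB97M-V/def2-TZVP//B3LYP-D3(BJ)/def2-SVP in the gas phase. For this height, the blind forecast of 28.0 kcal/mol for the barrier in electronic energy above the reactant at its lowest located minimum at ωB97M-V/def2-TZVP//B3LYP-D3(BJ)/def2-SVP in the gas phase lies 5.3 kcal/mol under the calculated value.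

The same structures can be rescored. The barrier in electronic energy above the reactant at its lowest located minimum in the gas phase, always with the saddle point and the minima on both sides as optimised at B3LYP-D3(BJ)/def2-SVP, comes to 27.7 kcal/mol at B3LYP-D3(BJ)/def2-SVP, 25.1 kcal/mol at B3LYP-D3(BJ)/6-31G(d), 34.7 kcal/mol at ωB97X-D/def2-SVP and 33.3 kcal/mol at ωB97M-V/def2-TZVP. Set against the level of the optimisation, in electronic energy in the gas phase, the change from B3LYP-D3(BJ)/def2-SVP to B3LYP-D3(BJ)/6-31G(d)//B3LYP-D3(BJ)/def2-SVP lowers the barrier, counted from the reactant at its lowest located minimum, by 2.6 kcal/mol. On the same footing, in electronic energy in the gas phase, the change from B3LYP-D3(BJ)/def2-SVP to ωB97X-D/def2-SVP//B3LYP-D3(BJ)/def2-SVP raises the barrier, counted from the reactant at its lowest located minimum, by 7.0 kcal/mol.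

Continuum solvent is the final variation. Going from the gas phase to a conductor-like polarizable continuum model of acetonitrile at B3LYP-D3(BJ)/def2-SVP, in electronic energy, moves the barrier, counted from the reactant at its lowest located minimum, by 0.4 kcal/mol, which counts as about the same, and going from the gas phase to the SMD (solvation model based on density) continuum model of acetonitrile at B3LYP-D3(BJ)/def2-SVP, in electronic energy, moves the barrier, counted from the reactant at its lowest located minimum, by 0.7 kcal/mol, which counts as about the same. The second solvent comes next: going from the gas phase to a conductor-like polarizable continuum model of toluene at B3LYP-D3(BJ)/def2-SVP, in electronic energy, moves the barrier, counted from the reactant at its lowest located minimum, by 0.2 kcal/mol, which counts as about the same, and going from the gas phase to the SMD (solvation model based on density) continuum model of toluene at B3LYP-D3(BJ)/def2-SVP, in electronic energy, moves the barrier, counted from the reactant at its lowest located minimum, by 0.3 kcal/mol, which counts as about the same.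

Now for where the step leads. The path ends with a reaction energy of -18.7 kcal/mol in electronic energy between the minima at the two ends of the path at ωB97M-V/def2-TZVP//B3LYP-D3(BJ)/def2-SVP in the gas phase. The same end points show a reaction energy of -18.4 kcal/mol in electronic energy between the minima at the two ends of the path at B3LYP-D3(BJ)/def2-SVP in the gas phase. The two sides also have a reaction energy of -19.3 kcal/mol in electronic energy between the separate, relaxed molecules of the two sides at ωB97M-V/def2-TZVP//B3LYP-D3(BJ)/def2-SVP in the gas phase. The blind forecast of -14.0 kcal/mol for the reaction energy in electronic energy between the separate, relaxed molecules of the two sides at ωB97M-V/def2-TZVP//B3LYP-D3(BJ)/def2-SVP in the gas phase lies 5.3 kcal/mol over the calculated value.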